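`C[C@H:1]1[CH:8]=[C:6](c2ccccc2)[CH2:3][S:5]1(=O)=O>>C/[CH:1]=[CH:8]/[C:6](c1ccccc1)=[CH2:3].O=[S:5]=O`

`C[Si](C)(C)O[C:6]1=[CH:8][C@@H:1](C)[S:5](=O)(=O)[CH2:3]1>>C[Si](C)(C)O[C:6](/[CH:8]=[CH:1]/C)=[CH2:3].O=[S:5]=O`

Taken from left to right as drawn, each of the two reactions is a cheletropic loss of sulfur dioxide from a 3-sulfolene to a diene.

The phenyl member and the trimethylsiloxy member carry different groups at one position, C6, and are drawn alike everywhere else, except that the sulfolenes have opposite configurations at C1, which has no effect on the energies. On the left-hand side of each reaction stands one molecule, a five-membered ring of four carbon atoms and one sulfur atom, with two oxygen atoms on the sulfur. On the right-hand side stand two molecules: an open-chain diene and sulfur dioxide. The bonds C1-S5 and C3-S5 break, the ring is gone, and S5 with its two oxygen atoms makes up the sulfur dioxide. In the carbon chain, C1-C8 rises to a double bond, C6-C3 rises to a double bond, and C8-C6 drops to a single bond. The diene therefore runs from C1, which carries a methyl group, through C8 and C6 to the methylene end C3. The changed group stands directly on C6, an atom whose bonds change, on both sides of each reaction: the phenyl member has a ring carbon of the phenyl group bonded to C6, and the trimethylsiloxy member has the oxygen atom of its group bonded there, with the silicon atom on that oxygen. On the left-hand side C6 is the ring atom between C8 and C3; on the right-hand side it is an inner carbon of the diene.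

What is compared throughout is the electronic reaction energy at B3LYP-D3(BJ)/def2-SVP; either member's reaction energy is a difference between the separate, relaxed molecules of the two sides: right-hand side less left-hand side; which member has the lower, that is the more negative, reaction energy is said only for differences above 1.0 kcal/mol; reactants and products keep their gas-phase structures, and the solvent model is applied to these in a single-point calculation.

The reaction energies in the gas phase are 10.5 kcal/mol (the phenyl member) and 8.6 kcal/mol (the trimethylsiloxy member), so that the trimethylsiloxy member lies 1.9 kcal/mol lower.

The phenyl member's reaction energy in a conductor-like polarizable continuum model of acetonitrile amounts to 14.3 kcal/mol, the trimethylsiloxy member's to 11.0 kcal/mol; the difference comes to 3.3 kcal/mol, and the lower value belongs to the trimethylsiloxy member.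

Run the trimethylsiloxy member's reaction forwards and the phenyl member's backwards, on paper: the energy of that exchange is the trimethylsiloxy member's reaction energy less the phenyl member's.

The phenyl member's reaction energy shifts by +3.8 kcal/mol between the gas phase and the conductor-like model of acetonitrile; the trimethylsiloxy member's shifts by +2.4 kcal/mol: the difference goes from -1.9 kcal/mol to -3.3 kcal/mol, a change of 1.4 kcal/mol.

The count for this class covers 406 pairs built from 286 reactions: the median sizes are 3.1 kcal/mol for the shift of a reaction energy and 0.5 kcal/mol for the change of a difference; in eight pairs out of ten the change stays at 1.0 kcal/mol or less; ranking is possible in the gas phase for 299 pairs: in the conductor-like model of acetonitrile the ranking comes out the same in 286, opposite in none, too close to call in 13; this pair is one of the pairs counted for the class.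

In the case of one more pair from this class, no correction is applied: the difference in the gas phase is taken over in the conductor-like model of acetonitrile, and eight times out of ten that misses by 1.0 kcal/mol or less; in 286 of the 299 ranked pairs the lower member stays the same; a difference changes by 0.5 kcal/mol in the median, a reaction energy on its own shifts by 3.1 kcal/mol: at least twice as much; the accuracy of the continuum model is not what these counts test.

The rule, applied to this pair, misses by 1.4 kcal/mol, outside the 1.0 kcal/mol allowed; the trimethylsiloxy member stays the lower member, in the gas phase and in the conductor-like model of acetonitrile.

How often such an estimate holds was counted on some computed cases of the class; for further cases it may hold less often.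

B3LYP-D3(BJ)/def2-SVP puts the gas-phase reaction energies too low: on the same geometries ωB97M-V/def2-TZVP gives +18.5 kcal/mol for the phenyl member and +16.6 kcal/mol for the trimethylsiloxy member.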